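Notes to self on the selenoxide elimination step `CCC[C@@H:5]([CH3:8])[Se@@:1](C)=[O:2]>>CCC[CH:5]=[CH2:8].C[Se:1][OH:2]`. Starting from what is drawn in `CCC[C@@H:5]([CH3:8])[Se@@:1](C)=[O:2]`: Se1 carries three things, namely a methyl group, the oxygen O2 through a double bond, and the stereocentre C5. C5 in turn carries a propyl chain, one hydrogen, and the methyl carbon C8. H8 is one of the hydrogens on C8, so O2 and H8 are linked through the chain O2, Se1, C5, C8, H8. The products are the terminal alkene `C=CCCC` and the selenenic acid `C[Se]O`.

Bookkeeping of the bonds, read straight from the two sides. H8-O2 forms. H8-C8 breaks. C5-Se1 breaks. C8-C5 rises to a double bond. The selenium-oxygen link is drawn double in the reactant and single in the product, and the methyl group on selenium and the propyl chain stay as they are.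

Questions I want answered while walking the path. Where do the atoms stand at the reactant end of the stretch in which the bonds change, and what is the energy there? Does the hydrogen leave its carbon and arrive at oxygen in one motion or in two? Where on the path is the top, and how high is it? What is left of the old bonds near the product end?

Two conventions before any numbers. For bonding, the charges are IAO charges and the bond orders are of Wiberg's kind, in the IAO basis. For energies, what follows is electronic energy at B3LYP-D3(BJ)/def2-SVP in the gas phase wherever nothing else is named, with each barrier counted from the minimum at the reactant end of the path.

Starting point of the walk. The thing to look at is the distance from H8 to O2 next to the two bonds that are still in place, the one from carbon to hydrogen and the one from carbon to selenium: at 1% of the stretch of the path in which the bonds change the electronic energy at B3LYP-D3(BJ)/def2-SVP in the gas phase is 4.2 kcal/mol above the minimum at the reactant end of the path, with H8-O2 at 2.01 Å (bond order 0.05), H8-C8 at 1.11 Å (0.90), C5-Se1 at 2.14 Å (0.77).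

Next, the hydrogen transfer itself, which involves two bonds sharing H8. On their sequence, along the path H8-C8 and H8-O2 change together.

Then the location of the top. In the calculation the transition state lies at 51% of the stretch of the path in which the bonds change. Its height on this same path comes out as a barrier of 18.1 kcal/mol in electronic energy above the minimum at the reactant end of the path at B3LYP-D3(BJ)/def2-SVP in the gas phase. A single-point energy on the same geometries gives a barrier of 25.2 kcal/mol in electronic energy above the minimum at the reactant end of the path at ωB97M-V/def2-TZVP//B3LYP-D3(BJ)/def2-SVP in the gas phase.

Last stop, the product end. Here the things to check are whether H8 sits at a normal bonding distance from O2, and how much contact remains between H8 and C8 and between C5 and Se1: at 96% of the stretch of the path in which the bonds change the electronic energy at B3LYP-D3(BJ)/def2-SVP in the gas phase is 1.7 kcal/mol above the minimum at the reactant end of the path, with H8-O2 at 0.99 Å (bond order 0.80), H8-C8 at 1.92 Å (0.07), C5-Se1 at 2.86 Å (0.08).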